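How far along its path does the saddle point of this step lie, and where does that stand among the other steps of its class?

Let us begin at the reactant end of the path, where every bond is still as drawn on the left of this reaction: `CO[C:2](C(=[OH+])[C:5](C)=[CH2:1])=[CH2:8]>>CO[C:2]1=C(O)[C+:5](C)[CH2:1][CH2:8]1`. The step drawn here, read from left to right, is a Nazarov cyclisation.

Read the left side slowly. The reactant, `[CH2:1]=[C:5](C)C(=[OH+])[C:2](=[CH2:8])OC`, is an open chain of five carbons, and its positive formal charge is drawn on an oxygen. Walking along the chain from one end, we meet C1, C5, an unlabelled carbon, C2 and C8. The unlabelled carbon stands in the middle and holds the oxygen through a double bond, and that oxygen bears a hydrogen. On each side of this centre lies a carbon-carbon double bond: C1-C5 on one side, C2-C8 on the other. C1 and C8 are methylene ends, with two hydrogens each and no other group. The carbons next to them are where the two arms differ. C5 carries a methyl group. C2 carries a methoxy group, joined through its oxygen. Both C5 and C2 are bonded to the central carbon.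

Now the right side. The product, `CO[C:2]1=C(O)[C+:5](C)[CH2:1][CH2:8]1`, is a five-membered ring. Going round it, we meet C1, C8, C2, the carbon that holds the oxygen, C5, and then C1 again.

Three bonds among the labelled atoms change between these two structures. C1-C8 forms, joining the two methylene ends. C1-C5 drops to a single bond. C2-C8 drops to a single bond. No bond breaks, so all five carbons of the chain stay connected.

The rest of the drawing changes with them. The oxygen on the central carbon is now a hydroxy group, held by a single bond. The ring's double bond stands between that carbon and C2, which still carries its methoxy group. C5 keeps its methyl group and now bears the positive formal charge. C1 and C8 are neighbours in the ring, each with its two hydrogens.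

Energies are electronic, at B3LYP-D3(BJ)/def2-SVP in the gas phase, counted from the minimum at the reactant end of the path; how far a bond has come means the share made of its change in Wiberg bond order between the path's two ends. 12.9 kcal/mol up to the saddle point, -27.1 kcal/mol from end to end of the path. The saddle point has C1-C8 at 2.31 Å (bond order 0.37). 34%: so far the forming bond has come at the saddle point; over 48 steps of the class, computed alike, the median is 43%, and the middle eight tenths run from 32% to 51%: this step lies inside that span. Cut in two at their median reaction energy, -4.2 kcal/mol, these steps part so: the half with the lower reaction energies has its saddle points at a median of 36%, the other half at 48%: in this class the bonds have come less far at the saddle points of the steps with the lower reaction energies; this step is of the half with the lower reaction energies. Its class beside two others computed alike, in the order of their median reaction energies; each gives that median and the median of how far the bonds have come at the saddle points: 248 steps of the kind a 1,3-dipolar cycloaddition of a diazo compound to an alkyne: -44.2 kcal/mol, 26%; 153 steps of the kind a hetero-Diels-Alder reaction of a heterodiene with an alkene: -28.7 kcal/mol, 36%; this step's own class, 48 steps: -4.2 kcal/mol, 43%. Within 11 points of the median of this step's class: there lie eight of ten or more of its steps, and so much a next step of the class has to allow for; less far the lower that next step's reaction energy.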